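In the step `CC1(CCC[C@]2([C@H]1CC=C([C@@H]2[CH:6]=[O:9])/C=C/C#N)C)C.c1c(C)cc(C)c(N2N=C3CCCN3[C:4]2)c1C.CO>>[C@H]1([C@H:6]([c:4]2[n+](nc3CCCn32)-c2c(C)cc(cc2C)C)[O-:9])C(/C=C/C#N)=CC[C@H]2C(C)(C)CCC[C@@]21C.CO`, the aldehyde carbon C6 carries O9 and one hydrogen. Its third neighbour is a ring carbon, which is bonded to a quaternary ring carbon bearing a methyl group and to an alkene carbon bearing the cyano-terminated side chain. The carbene carbon C4 sits between two nitrogen atoms in a five-membered ring. One of these nitrogens bears the mesityl group, and the other belongs to a second five-membered ring fused to the first. In kind, the step is an addition of an N-heterocyclic carbene to an aldehyde, with methanol beside the oxygen. Between the drawn sides one bond forms, C6-C4, and C6-O9 turns into a single bond. In the product C4 and C6 are bonded, O9 bears a formal negative charge and the ring of C4 bears a formal positive charge on nitrogen. The methanol keeps all its bonds as drawn.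

From these structures one would expect charge to separate as C6-C4 forms, and one would expect the gas phase to reward that separation poorly. The forecaster reasoned that only the attraction within the adduct and the one methanol contact would offer relief. The forecaster judged the approach to C6 to be neopentyl-like. It reasoned that the mesityl group would also obstruct the incoming carbonyl on one side. The forecaster assumed that counting from associated partners would leave mainly these electronic and spatial costs. It concluded that these costs would fix the height of the barrier. The forecaster expected a late transition state with C6 pyramidalized. It reasoned that this late character would keep C6-C4 short, and that methanol would assist.

The calculation gives a C6-C4 separation of 2.07 Å at the saddle point and C6-C4 measuring 1.55 Å at the path's product end. The blind guess of 1.95 Å for C6-C4 at the saddle point was 0.12 Å too short. Bond orders are of Wiberg's kind, taken from GFN2-xTB. The two bonds at that geometry carry a bond order of 0.39 for C6-C4 at the transition state and a bond order of 1.57 for C6-O9.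

The origin of both geometries and energies is the neural network potential OrbMol v2. The potential was trained to match ωB97M-V/def2-TZVPD. The electronic energies were corrected by a small network taught on related steps at the potential's target DFT level. The measure is gas-phase free energy (1 atm, 298 K, low modes treated after Grimme), from the path's first minimum; in that minimum the molecules lie together as one complex. How high is the step? The computation returns a barrier of 5.4 kcal/mol. The blind guess of 14.0 kcal/mol for the barrier ended up 8.6 kcal/mol too high. For the step as a whole the calculation finds a -2.9 kcal/mol reaction energy between the two end minima, with the products together as one complex. The start is one located arrangement of the partners, in one conformer, which need not be the lowest. The drawing leaves out a hydrogen bond from a hydroxyl hydrogen of the methanol to O9, present at all three points. The correction enters the electronic energy only, and the thermal terms are the potential's own.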